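`CC(C)(C)/[C:4](=[N:3]\C)[C:7](C)=[N+:2]=[N-:9]`

A tert-butyl group sits on C4, a methyl group on N3 and a second methyl group on C7 in the step `CC(C)(C)/[C:4](=[N:3]\C)[C:7](C)=[N+:2]=[N-:9]>>CC(C)(C)[c:4]1[n:3](C)[n:9][n:2][c:7]1C`. As drawn, from left to right, this step is a ring closure of an alpha-diazoimine to a 1,2,3-triazole. The reactant is an open chain in which five atoms take part, joined in the order N3, C4, C7, N2, N9. N3 is the imine nitrogen: it is doubly bonded to C4 and carries its methyl group. C4 bears no hydrogen, and its three neighbours are N3, C7 and the quaternary carbon of the tert-butyl group. C7 also bears no hydrogen: it is singly bonded to C4, carries its methyl group and is doubly bonded to N2 of the diazo group. N2 holds the formal positive charge. N9, the end atom of the chain, holds the formal negative charge and bears no substituent, and the reactant as a whole is neutral. The two ends of the chain, N3 and N9, share no bond in the reactant. One new bond joins them: N3-N9 forms, and a five-membered ring closes. No bond breaks in this step. In a Kekulé drawing of the product, N3-C4 and C7-N2 drop to single bonds and C4-C7 rises to a double bond. The formal charges of the reactant are gone from the product, where N3 bears its methyl group and is bonded to both C4 and N9, and the tert-butyl group on C4 stands between the two ring positions that carry methyl groups. Barriers from the reactant at its lowest located minimum, in electronic energy, in the gas phase, on geometries optimised at B3LYP-D3(BJ)/def2-SVP. 8.6 kcal/mol at B3LYP/def2-SVP, 8.4 kcal/mol at B3LYP-D3(BJ)/def2-SVP: this step's barrier moves by -0.2 kcal/mol between the two. Eight of ten of the 64 steps of its class computed alike show a move between -1.0 kcal/mol and +0.2 kcal/mol, with a median of -0.6 kcal/mol: this step lies inside that span. Add the class's median to a barrier at B3LYP/def2-SVP: in eight of ten or more of these steps the sum lay within 0.8 kcal/mol of the barrier at B3LYP-D3(BJ)/def2-SVP; on a next step of the class allow for as much. Held against this step: the sum, 8.0 kcal/mol, lies 0.4 kcal/mol from the barrier at B3LYP-D3(BJ)/def2-SVP, 8.4 kcal/mol: inside the allowance.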